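`C[C:3](=O)[CH:1](C)C.NO[CH:2]=[CH2:9]`

The bonds to make are C1-C2 and C3-C9, and the bond to break is C1-C3, all in this reaction as drawn: `C[C:3](=O)[CH:1](C)C.NO[CH:2]=[CH2:9]>>C[C:3](=O)[CH2:9][CH:2](ON)[CH:1](C)C`. The steps of its class are taken from two public data sets and computed anew: those in which the same pattern of bonds between the same elements forms, breaks and changes in order.

What are you looking at? On the left stand two small molecules. One is a ketone: C3 is its carbonyl carbon, carrying a methyl group and the carbonyl oxygen, and its remaining neighbour is C1. C1 belongs to an isopropyl group, so it bears one hydrogen and two methyl groups. The other molecule is a vinyl compound. C2 and C9 are joined by a double bond. C9 is a bare methylene end, and C2 bears one hydrogen and an oxygen, which in turn carries an amino group.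

What happens to the ketone? You cut it at C1-C3, so C1 and C3 part company, and the two vinyl carbons are taken into the chain. Which end bonds to which atom? C1 bonds to C2, the carbon that bears the oxygen, and C3 bonds to C9, the methylene end. C2-C9 drops to a single bond. How many atoms make up the ring at the saddle point? Four: the reacting atoms C1, C2, C9 and C3 form a ring of four atoms there.

And what is new in the product? You now have an open chain in which C9 is a methylene group linking the carbonyl carbon C3 to C2, and C2 bears one hydrogen, the oxygen with its amino group, and C1.

On geometries from B3LYP-D3(BJ)/def2-SVP throughout: electronic energies in the gas phase, with barriers from the separated molecules. This step's barrier reads 72.8 kcal/mol at M06-2X/def2-TZVP and 72.8 kcal/mol at ωB97M-V/def2-TZVP, a move by 0.0 kcal/mol. The class's own record, 189 steps computed alike: a median move of +0.1 kcal/mol, eight of ten from -1.0 kcal/mol to +1.5 kcal/mol: this step lies inside that span. The class's median move, +0.1 kcal/mol, is small: what counts on a next step of this class computed alike is the allowance: the barrier at M06-2X/def2-TZVP with the median added came within 1.4 kcal/mol of the barrier at ωB97M-V/def2-TZVP in eight of ten or more of these steps. For this step too the sum came within the allowance: 72.9 kcal/mol, 0.1 kcal/mol from its barrier at ωB97M-V/def2-TZVP; with nothing added the two barriers lie 0.0 kcal/mol apart; this step is itself among the 189 steps counted.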